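`CC(C)[C:1]([C:9]1=[C:3]([CH3:6])CCC1)=[O:8]>>CC(C)/[C:1](=[C:9]1\CCC[C:3]1=[CH2:6])[OH:8]`

`CCC[C:1](=[O:8])[C:9]1=[C:3]([CH3:6])CCC1>>CCC/[C:1]([OH:8])=[C:9]1\CCC[C:3]1=[CH2:6]`

The two reactions drawn here belong to one class: read from left to right, each is a [1,5] sigmatropic shift of hydrogen from a methyl group, cis to the carbonyl group, to the oxygen of an enone or enal, giving a dienol.

Same in both members: a cyclopentene ring with a methyl group on one carbon of its double bond and a ketone carbonyl on the other, which makes each reactant an enone. Labels, for my later self: C9 and C3 are the two ring alkene carbons. C9 carries the carbonyl carbon C1 with its oxygen O8, and C3 carries the methyl carbon C6, with H6 as the hydrogen that moves. As drawn, H6-C6 breaks and H6-O8 forms, in the same step. The bonds between the heavy atoms shift with them: C6-C3 rises to a double bond, C3-C9 drops to a single bond, C9-C1 rises to a double bond, and C1-O8 drops to a single bond. The one changed group sits on C1: in the isopropyl member it is attached through its central carbon, in the propyl member it is an unbranched chain attached through its end carbon. C1 is next to O8, the atom that takes H6, and neither H6-O8 nor H6-C6 touches C1 itself. Each product is a dienol, with a methylene end at C6 and a hydroxyl group on C1.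

At 1.0 kcal/mol or less a gap counts as too close to call; the zero of both barriers is the reactant at its lowest located minimum; the geometries come from B3LYP-D3(BJ)/def2-SVP for both kinds of energy, the harmonic frequencies from the same level; the barriers are given at B3LYP-D3(BJ)/def2-SVP, in the gas phase, all of them; the free energies are for 298.15 K, each molecule taken as an ideal gas at 1 atm. For the isopropyl member the barrier in electronic energy is 29.2 kcal/mol, for the propyl member it is 30.5 kcal/mol; between the two lies a gap of 1.3 kcal/mol, the isopropyl member being the lower. In free energy, the isopropyl member has a barrier of 27.6 kcal/mol and the propyl member one of 28.7 kcal/mol: the isopropyl member has the lower barrier, by 1.1 kcal/mol. With the change of the kind of energy the isopropyl member's barrier moves by -1.6 kcal/mol and the propyl member's by -1.8 kcal/mol: the gap (the propyl member's barrier less the isopropyl member's) goes from +1.3 kcal/mol to +1.1 kcal/mol and so moves by 0.2 kcal/mol. Taking the counted pairs of the class together, 93 pairs of 86 reactions, the sizes of the moves have these medians: 1.5 kcal/mol for a barrier, 0.3 kcal/mol for a gap; for eight of ten gaps the move is 0.6 kcal/mol or less; among the 36 pairs with a called gap in electronic energy the order is the same in free energy for 28, the other way round for none and too close to call for 8; the count takes in this pair too. With a further pair of the class in view, what the gap is in electronic energy serves as the estimate in free energy, and eight of ten stay within 0.6 kcal/mol of that; a barrier by itself moves by 1.5 kcal/mol in the median, at least twice as far as a gap (0.3 kcal/mol); these numbers leave aside how near the harmonic treatment comes to the truth. For this pair the gap's move is 0.2 kcal/mol: within the 0.6 kcal/mol that covers eight cases of ten; the pair's order holds: the isopropyl member has the lower barrier in electronic energy and in free energy.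

How often such an estimate holds was counted on some computed cases of the class; for further cases it may hold less often.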